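`[CH3:5][C@H:4]1[C@@H:6]([CH2:7][CH2:3][CH2:2][CH2:1]1)[n:8]1c(nc2c1ccc(c2)C(=O)N)NCc1ccccc1Cl`

On both sides of this step the connections stay the same: the benzimidazole nitrogen N8 stays bonded to C6 of the six-membered carbocycle, the methyl C5 stays on the neighbouring C4, and the carboxamide and the chlorobenzyl amino arm keep their places on the fused heterocycle. The compound is `[CH3:5][C@H:4]1[C@@H:6]([CH2:7][CH2:3][CH2:2][CH2:1]1)[n:8]1c(nc2c1ccc(c2)C(=O)N)NCc1ccccc1Cl`. The moving part is the ring C4-C1-C2-C3-C7-C6, in which the methylene carbons C1, C2, C3 and C7 join the substituted neighbours C4 and C6. What happens here is a cyclohexane ring moving out of its chair. In the chair, C5 on C4 is equatorial and N8 on C6 is equatorial. The energies and structures stem from a neural network potential, OrbMol v2.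

The forecaster began by reading the chair as a comfortable arrangement whose one real cost was the gauche contact between C5 and the fused heterocycle, which carries its benzylamino arm beside N8. To leave it, the forecaster reasoned, the ring had to cross a crest with the torsions around C1, C2, C3 and C7 flattened and eclipsed, a cost taken as mostly intrinsic to any six-membered ring. Flattening near C4 and C6 was mistakenly expected to tighten the C5 to N8 torsion and press the heterocycle on the methyl (for a trans-diequatorial pair it widens that torsion), but the forecaster thought that the path could keep the flattening in the far part of the ring and largely spare that pair. The crest was therefore judged only slightly different from that of the parent ring, perhaps a little higher. In the twist-boat the forecaster pictured both groups pseudo-equatorial, with their torsion opened, part of the gauche strain relieved and the heterocycle free to rotate to a better position. That gain, partly offset by flagpole-type contacts with ring hydrogens, made the end look slightly less unfavourable than the usual value for the parent ring.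

The two minima are a chair and a twist-boat. Barriers count from the first minimum, in gas-phase electronic energy, if nothing else is said. The computation returns a 10.4 kcal/mol barrier in electronic energy. The path was traced from one starting conformer. The forecast of 10.8 kcal/mol for the barrier in electronic energy ended up 0.4 kcal/mol too high. The crossing also carries a free energy barrier of 10.5 kcal/mol at 298 K (low modes treated after Grimme). The second minimum sits 5.7 kcal/mol above the first in electronic energy. For end minus start in electronic energy the guess stood at 5.2 kcal/mol, 0.5 kcal/mol too low. From the twist-boat the ring meets a return barrier of 4.7 kcal/mol in electronic energy. In free energy at 298 K the end lies at 5.5 kcal/mol against the start. The potential approximates ωB97M-V in def2-TZVPD. At the transition state the total pucker of the ring comes to 0.58 Å; it is 0.57 Å in the chair and 0.79 Å in the twist-boat. Other ways out of this chair, and the other chair, were not computed.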